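`c1cc[c:10]2[c:3](c1)[C@@H:8](c1ccncc1)[CH2:9]2`

One position varies in this series: the group on C8. Four groups are tried there, in this order: 4-pyridyl, cyclobutyl, oxazol-2-yl and cyclopropyl. The rest of the carbon skeleton is common to all four members. Two things are open. How high is the barrier to opening the ring for each group? And which other quantity changes from member to member along with that barrier?

What do the four members share? Each reactant is a benzene ring fused to a four-membered carbon ring. The 4-pyridyl member shows the step: `c1cc[c:10]2[c:3](c1)[C@@H:8](c1ccncc1)[CH2:9]2>>c1cc[c:10](=[CH2:9])/[c:3](=[CH:8]/c2ccncc2)c1`. The labels on the reacting atoms are the same in every member. C3 and C10 are the two carbons shared by the rings, C8 bears the group, and C9 is the methylene carbon. C9-C8 breaks, and no bond forms as drawn. C9-C10 rises to a double bond, C3-C8 rises to a double bond, and C3-C10 drops to a single bond. The four-membered ring is gone in the product, `C=c1cccc/c1=C\c1ccncc1`, which keeps a six-membered carbon ring with two double bonds standing outside it: one to a methylene end and one to the carbon that bears the group.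

What differs, and where does it sit? The group is joined directly to C8, one end of the bond that breaks. C9, the other end, bears two hydrogens in all four reactants. C3 and C10 belong to the benzene ring and bear no group of their own. The drawn reactants are `c1ccc2c(c1)C[C@@H]2c1ccncc1`, `c1ccc2c(c1)C[C@H]2C1CCC1`, `c1ccc2c(c1)C[C@H]2c1ncco1` and `c1ccc2c(c1)C[C@H]2C1CC1`.

As drawn, the groups fall into two pairs. The 4-pyridyl and oxazol-2-yl groups are unsaturated rings that hold heteroatoms. The first is a six-membered ring with one nitrogen, joined through the carbon opposite that nitrogen. The second is a five-membered ring with one nitrogen and one oxygen, joined through the carbon between them. The cyclobutyl and cyclopropyl groups are saturated carbon rings, of four and of three atoms, each joined through a ring carbon. The group stays on C8 in each product, and C3-C8 is then a double bond.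

Where along the path does the saddle point lie, and how wide has the breaking bond opened there? On the bonds themselves, the bond orders are of Wiberg's kind, in the IAO basis, at B3LYP-D3(BJ)/def2-SVP. Along the path, the transition state is central in all four members. The optimised structures have a C9-C8 distance of 2.30 Å at the transition state of the 4-pyridyl member and a C9-C8 distance of 2.30 Å at the transition state of the cyclobutyl member. The same bond in the other two members shows a C9-C8 distance of 2.28 Å at the transition state of the oxazol-2-yl member and a C9-C8 distance of 2.29 Å at the transition state of the cyclopropyl member.

Now the energy. How high is each barrier, and does either pair of groups keep its two members side by side? Energies here rest on one convention: barriers are counted from the reactant at its lowest located minimum; unless something else is named they are given in electronic energy, in the gas phase, at ωB97M-V/def2-TZVP//B3LYP-D3(BJ)/def2-SVP. With the group on C8 as the one variable, in rising order of the barrier in electronic energy above the reactant at its lowest located minimum at ωB97M-V/def2-TZVP//B3LYP-D3(BJ)/def2-SVP in the gas phase: the 4-pyridyl member, 40.7 kcal/mol, and the oxazol-2-yl member, 40.9 kcal/mol, about the same; the cyclopropyl member, 42.8 kcal/mol; the cyclobutyl member, 44.9 kcal/mol. The whole series spans a range of 4.2 kcal/mol between the lowest and the highest value of the barrier in electronic energy above the reactant at its lowest located minimum at ωB97M-V/def2-TZVP//B3LYP-D3(BJ)/def2-SVP in the gas phase in the series. Beside it stands a range of 7.1 kcal/mol between the lowest and the highest value of the barrier in electronic energy above the reactant at its lowest located minimum at B3LYP-D3(BJ)/def2-SVP in the gas phase in the series.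

The next quantity is the energy of each open product against its reactant. For the 4-pyridyl group the calculation has a reaction energy for the 4-pyridyl member of 18.0 kcal/mol in electronic energy between the separate, relaxed molecules of the two sides at ωB97M-V/def2-TZVP//B3LYP-D3(BJ)/def2-SVP in the gas phase. The cyclobutyl group on C8 comes with a reaction energy for the cyclobutyl member of 18.7 kcal/mol in electronic energy between the separate, relaxed molecules of the two sides at ωB97M-V/def2-TZVP//B3LYP-D3(BJ)/def2-SVP in the gas phase. Turning to the oxazol-2-yl group, the step shows a reaction energy for the oxazol-2-yl member of 15.2 kcal/mol in electronic energy between the separate, relaxed molecules of the two sides at ωB97M-V/def2-TZVP//B3LYP-D3(BJ)/def2-SVP in the gas phase. The cyclopropyl group carries a reaction energy for the cyclopropyl member of 17.5 kcal/mol in electronic energy between the separate, relaxed molecules of the two sides at ωB97M-V/def2-TZVP//B3LYP-D3(BJ)/def2-SVP in the gas phase.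

Does the reaction energy go along with the barrier here?

Among the four members, in every pair that differs in both, the lower barrier in electronic energy above the reactant at its lowest located minimum at ωB97M-V/def2-TZVP//B3LYP-D3(BJ)/def2-SVP in the gas phase goes with the lower reaction energy between the separate, relaxed molecules of the two sides; in two further pairs the barrier differs though the reaction energy does not.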